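`[RhH:5]<-1(<-[P:4](C)(C)c2ccccc2)(<-[CH:3](Cc2nc(c(-c3ccccc3)[nH]2)-c2ccccc2)=[CH2:1]1)(<-[C-]#[O+])<-[C-]#[O+]>>[Rh:5](<-[C-]#[O+])(<-[P:4](C)(C)c1ccccc1)([C@@H:3]([CH3:1])Cc1nc(c([nH]1)-c1ccccc1)-c1ccccc1)<-[C-]#[O+]` We start at the phenyl groups on the imidazole ring, cross to the ring carbon between its nitrogens, and step through a methylene to C3, which is doubly bonded to C1. That alkene sits side-on on Rh5, and H5 sits on the same metal. What happens here is a hydride shift from rhodium to the end carbon of a bound alkene. In the starting complex Rh5 bears dimethylphenylphosphine and two carbon monoxide ligands. The origin of the structures and energies is a neural network potential, OrbMol v2. In the drawing C1-H5 forms while Rh5-H5 and Rh5-C1 break. This is a single step of the cycle, from a complex treated as formed. One arrangement of the ligands was computed.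

The forecaster, given the structures, the kind of step and a remark on the starting form and no number, took the start for a metal hydride with the alkene held side-on in the equatorial plane of a trigonal bipyramid. It reasoned that the alkene had to turn about its axis to bring C1 next to H5, and that this turn cost energy because the metal's back-donation into the alkene was partly lost. It judged that the carbonyl ligands, as strong acceptors, made the hydride less hydridic but also loosened the alkene, leaving the insertion easy. It saw the side chain with its phenyl-bearing imidazole landing on the metal-bound C3, against the phosphine and the carbonyls, and took that crowding to raise the saddle point and weaken the alkyl bond in the product. It pictured a tight saddle point with H5 still near the metal, C1-H5 only partly formed and the metal-hydrogen bond stretched only modestly. It weighed the new carbon-hydrogen bond against the lost alkene and hydride bonds and the crowded, roughly square-planar alkyl, and looked for only a slight release of energy.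

We turn to the calculation and follow H5 first. Rh5-H5 is 1.56 Å at the outset and 1.62 Å at the top. The guess for Rh5-H5 in the transition state, 1.65 Å, came out 0.03 Å too long. At the top C1-H5 is 1.63 Å, at the finish 1.09 Å. On C1-H5 at the saddle point the forecaster named 1.70 Å, which is 0.07 Å too long. We now read the carbons at the metal. At the top Rh5-C1 reads 2.27 Å, and at the top Rh5-C3 comes to 2.16 Å. C3-C1 is 1.42 Å at the top, against 1.39 Å at the outset and 1.53 Å at the finish. The angle C3-Rh5-H5 measures 79° at the top. Rh5-P4 passes from 2.35 Å at the outset to 2.29 Å at the top. At the start the alkene lies across the line from Rh5 to H5, so its turn is part of the climb. Now we move to the energies on the board. OrbMol v2 imitates ωB97M-V/def2-TZVPD, and a small network trained at that level on like steps corrected the electronic energies. Zero-point energy is not part of the electronic energies, and a hydrogen moves in this step. Barriers count from the first minimum, in gas-phase electronic energy. The climb ends at a saddle point 13.5 kcal/mol above the start. One starting conformer stands behind the barrier. We set the forecast beside that figure. On the barrier the forecaster said 12.0 kcal/mol, which is 1.5 kcal/mol too low. We then walk down the far side of the saddle point. The second minimum sits 7.9 kcal/mol below the first. The guess for the end minus the start, -3.0 kcal/mol, came out 4.9 kcal/mol too high.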